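`[H]/N=[C:8]1\OC(=C)[CH:1]1[CH2:2][CH:4]=O`

Begin with the ring of four reacting atoms at the saddle point, C8, C1, C2 and C4, and keep it in view as you read the reaction: `[H]/N=[C:8]1\OC(=C)[CH:1]1[CH2:2][CH:4]=O>>[H]/N=[C:8](\OC(=C)[CH:1]=[CH2:2])[CH:4]=O`. The steps classed with this one are steps that start from one molecule, taken from two public data sets and computed anew; they share one pattern of bonds with it: a carbon-carbon bond forms, two carbon-carbon bonds break and a carbon-carbon single bond becomes a double bond. In the steps of one class the same bonds change and the same ones share an atom; the members have at most 10 non-hydrogen atoms. What do you start from? The reactant holds a four-membered ring of C8, C1, one oxygen and one further carbon. Around that ring, the oxygen links C8 to the further carbon, and C1 closes the circuit between the further carbon and C8. C8 carries a doubly bonded nitrogen that bears one hydrogen, and the further carbon carries a doubly bonded methylene group. C1 bears one hydrogen and a side chain: C2, a methylene carbon, and then C4, the carbon of an aldehyde group. Which bonds change? C8-C4 forms. C8-C1 breaks, and the drawn ring opens. C4-C2 breaks, and C1-C2 rises to a double bond. And what is new in the product? It is an open chain: C8 now bears the aldehyde group through C4, and C1 and C2 make up a vinyl group, with one hydrogen on C1 and two on C2. B3LYP-D3(BJ)/def2-SVP, gas phase, for energies, geometries and harmonic frequencies alike; in this class one molecule passes through the saddle point, and both barriers count from the minimum at the reactant end of the path. At absolute zero the vibrations still hold energy, the zero-point energy; its change up to the saddle point corrects the electronic barrier. -1.9 kcal/mol: that is the correction of this step, whose barrier is 74.6 kcal/mol in electronic energy and 72.7 kcal/mol with zero-point energy. Over 406 counted steps of the class: a median correction of -2.8 kcal/mol, -3.8 kcal/mol to -2.0 kcal/mol for four in five; this step's correction lies over that range. With only the electronic barrier of a further step in hand: take off 2.8 kcal/mol, keep 1.0 kcal/mol as margin; at least four of five counted steps lay inside. The rule's answer for this step is 71.8 kcal/mol, the calculated barrier 72.7 kcal/mol; they part by 0.9 kcal/mol: inside the margin; the margin is the greater distance from the median to an end of the range, so a step past the end nearer the median may still fall inside it.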